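`C/[CH:10]=[CH:6]/OC(F)(F)F.N#Cc1ccc([C:5](=[O:8])[O:4][OH:2])cc1>>C[C@H:10]1[C@H:6](OC(F)(F)F)[O:2]1.N#Cc1ccc([C:5]([OH:8])=[O:4])cc1`

`C/[CH:10]=[CH:6]/Br.N#Cc1ccc([C:5](=[O:8])[O:4][OH:2])cc1>>C[C@H:10]1[C@H:6](Br)[O:2]1.N#Cc1ccc([C:5]([OH:8])=[O:4])cc1`

Taken from left to right as drawn, the one reaction is an epoxidation of an alkene by a peracid (the Prilezhaev reaction) and so is the other.

One group is changed between the two reactions: C6 bears the trifluoromethoxy group in the trifluoromethoxy member and the bromo group in the bromo member. The left-hand side of each reaction holds two molecules, an alkene with its double bond between C10 and C6, and a peracid whose chain runs from C5 through O4 and O2 to H2. The right-hand side of each also holds two molecules, an epoxide and a carboxylic acid. The epoxide has a three-membered ring of C10, C6 and O2, and the acid carries the former H2 on O8. In both members, three bonds are present on the right-hand side that are absent from the left-hand side: C10-O2, C6-O2 and H2-O8. Two bonds of the left-hand side are lost: O2-H2 and O2-O4. C10-C6 drops to a single bond. C5-O8 drops to a single bond, and O4-C5 rises to a double bond. The changed group stands on C6 on both sides, directly on an atom whose bonds change. On the left-hand side, C6 is an alkene carbon; on the right-hand side, it is a ring carbon of the epoxide, bonded to O2. In the trifluoromethoxy member, the group is attached to C6 through its oxygen atom; in the bromo member, the bromine atom is attached to C6.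

A difference of 1.0 kcal/mol or less is too close to call; above that, the lower reaction energy is the more negative or less positive one; a reaction energy is, for both members, the difference between the separate, relaxed molecules of the two sides, left-hand side subtracted from right-hand side; reactants and products keep the structures optimised at B3LYP-D3(BJ)/def2-SVP, at whichever level their energy is computed; neither the kind of energy nor the medium changes: each number is an electronic reaction energy in the gas phase.

Taken at M06-2X/def2-TZVP, the reaction energy is -57.9 kcal/mol in the trifluoromethoxy member's case and -55.4 kcal/mol in the bromo member's: the trifluoromethoxy member is lower in reaction energy by 2.5 kcal/mol.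

The reaction energies at ωB97M-V/def2-TZVP are -55.3 kcal/mol (the trifluoromethoxy member) and -52.7 kcal/mol (the bromo member); the two differ by 2.6 kcal/mol, with the trifluoromethoxy member the lower.

On paper, the bromo member's reaction forwards and the trifluoromethoxy member's backwards add up to an exchange, whose energy is the bromo member's reaction energy less the trifluoromethoxy member's.

From M06-2X/def2-TZVP to ωB97M-V/def2-TZVP, +2.6 kcal/mol is the shift of the trifluoromethoxy member's reaction energy and +2.7 kcal/mol that of the bromo member's; the difference reads +2.5 kcal/mol at M06-2X/def2-TZVP and +2.6 kcal/mol at ωB97M-V/def2-TZVP and so changes by 0.1 kcal/mol.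

For 570 pairs from 412 reactions of the class, a reaction energy shifts by 3.1 kcal/mol in the median, a difference by 0.1 kcal/mol (sizes only); eight in ten differences change by 0.4 kcal/mol at most; a lower member is named at M06-2X/def2-TZVP in 315 pairs; at ωB97M-V/def2-TZVP that member stays lower in 292, gives way in none, and the call is too close in 23; this pair is part of that count.

If a further pair from the class is to be judged, carry the difference at M06-2X/def2-TZVP over unchanged; eight times out of ten the difference at ωB97M-V/def2-TZVP lies within 0.4 kcal/mol of that; the ranking is kept in 292 of 315 ranked pairs; the 0.1 kcal/mol of a difference compares with 3.1 kcal/mol for a reaction energy on its own: at least double; the 0.4 kcal/mol reflects how the differences scatter, not how accurate either level is.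

For this pair the rule is off by 0.1 kcal/mol, a miss within the 0.4 kcal/mol that covers eight pairs in ten; at M06-2X/def2-TZVP as at ωB97M-V/def2-TZVP, the lower reaction energy belongs to the trifluoromethoxy member.

How often such an estimate holds was counted on some computed cases of the class; for further cases it may hold less often.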